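Question: for the rearrangement `C[Si](C)(C)[C@@H:2]([O:5][CH:8]=[CH2:6])[CH:4]=[CH2:1]>>C[Si](C)(C)/[CH:2]=[CH:4]\[CH2:1][CH2:6][CH:8]=[O:5]`, what does "the barrier" amount to, and how does the figure depend on the kind of energy and on the starting point of the count?

Start with the groups around the reacting atoms. C2 carries the trimethylsilyl group, a hydrogen, the ether oxygen O5 and the vinyl group made of C4 and C1. O5 in turn bears a second vinyl group, C8 and C6. The new bond C6-C1 forms and O5-C2 breaks. C8-O5 rises to a double bond, and so C8 becomes the carbon of an aldehyde. C2-C4 rises to a double bond that keeps the silyl group on C2. C6-C8 drops to a single bond, and C4-C1 drops to a single bond. The six reacting atoms form a ring at the transition state, and its shape is a boat.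

The forecaster reasoned that silicon on C2 would ease the cleavage at this carbon and should bring the barrier down from that of an ether without the silyl group. It reasoned further that the boat shape should cost energy against a chair and would push the barrier back up. For the reaction energy, the forecaster argued that trading a carbon-oxygen single bond and a carbon-carbon double bond for a carbon-oxygen double bond and a carbon-carbon single bond should release energy. It expected silicon on a vinyl carbon to add some stabilisation, and it thought that the cis alkene would cost a small amount.

A convention is needed at this point: what follows is electronic energy at ωB97M-V/def2-TZVP on geometries from B3LYP-D3(BJ)/def2-SVP in the gas phase wherever nothing else is named, with each barrier counted from the reactant at its lowest located minimum. The calculation gives a 36.0 kcal/mol barrier in electronic energy above the reactant at its lowest located minimum at ωB97M-V/def2-TZVP//B3LYP-D3(BJ)/def2-SVP in the gas phase. On the height of the saddle point, the blind forecast of 28.0 kcal/mol for the barrier in electronic energy above the reactant at its lowest located minimum at ωB97M-V/def2-TZVP//B3LYP-D3(BJ)/def2-SVP in the gas phase came out 8.0 kcal/mol too low. On the balance of the two sides, the blind forecast of -18.0 kcal/mol for the reaction energy in electronic energy between the separate, relaxed molecules of the two sides at ωB97M-V/def2-TZVP//B3LYP-D3(BJ)/def2-SVP in the gas phase came out 1.0 kcal/mol too high, which counts as a hit.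

Now the kind of energy. With the vibrations included, going from electronic energy to electronic energy with zero-point energy moves the barrier by 0.9 kcal/mol, which counts as about the same. The enthalpy of activation is the difference in heat content between the transition state and the reactant, thermal energy of motion included. For this step, going from electronic energy to enthalpy lowers the barrier by 1.4 kcal/mol. One step further, going from electronic energy to free energy (harmonic, 1 atm) moves the barrier by 0.2 kcal/mol, which counts as about the same.

The starting point of the count is a choice of its own. Counted along the path itself, the calculation gives a 35.6 kcal/mol barrier in electronic energy above the minimum at the reactant end of the path at ωB97M-V/def2-TZVP//B3LYP-D3(BJ)/def2-SVP in the gas phase.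

With the other treatment of the low modes and the other standard state, the calculation gives a 35.9 kcal/mol barrier in free energy (low modes after Grimme, 1 M) above the reactant at its lowest located minimum at ωB97M-V/def2-TZVP//B3LYP-D3(BJ)/def2-SVP in the gas phase.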